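At the reactant end of the path stands `[H]/[O+:3]=[C-:6]/[CH:4](O)[C:5](N)=O`. The carbon C6 carries a formal negative charge and is drawn with a double bond to the protonated oxygen O3, which carries the formal positive charge. C6 is joined to C4, a carbon that holds a hydrogen, a hydroxyl group and the amide carbon C5. The amide carbon in turn bears the amino group and the carbonyl oxygen.

The product is `N[C:5](=O)/[C:6]([OH:3])=[CH:4]/O`. Here the amide carbon sits on C6, and C4 keeps only its hydrogen and its hydroxyl group. So the amide group moves from one carbon to its neighbour. C5-C6 forms. C5-C4 breaks. C6-O3 drops to a single bond, and C4-C6 rises to a double bond. The three carbons C4, C5 and C6 are the reacting atoms, and at the transition state they make up a ring of three atoms.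

Several things are open. Where do the atoms stand at the start of the stretch in which the bonds change, and what is the energy there? How high is the barrier, and where on the path does the transition state lie? Where does each of the two bonds to C5 reach the midpoint of its change? Does the path hold one stage or several?

Two conventions come in ahead of any value. For the energies, the level is B3LYP-D3(BJ)/def2-SVP in the gas phase and the energies are given in electronic energy, unless something else is named; a barrier is counted from the minimum at the reactant end of the path. For the bonds, by bond order is meant the Wiberg bond order in the IAO basis.

Look now at the migrating carbon C5 and its two partners near the start of the stretch: at 2% of the stretch of the path in which the bonds change the electronic energy at B3LYP-D3(BJ)/def2-SVP in the gas phase is 4.6 kcal/mol above the minimum at the reactant end of the path, with C5-C6 at 2.23 Å (bond order 0.08), C5-C4 at 1.61 Å (0.81).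

Next comes the top of the path and its place. The calculation finds that the transition state lies at 28% of the stretch of the path in which the bonds change. By the same calculation, judged by how far the bond changes have come, the transition state is central.

How high is that top? The calculation gives a barrier of 12.7 kcal/mol in electronic energy above the minimum at the reactant end of the path at B3LYP-D3(BJ)/def2-SVP in the gas phase. On the same geometries it gives a barrier of 15.2 kcal/mol in electronic energy above the minimum at the reactant end of the path at ωB97M-V/def2-TZVP//B3LYP-D3(BJ)/def2-SVP in the gas phase.

What of the two bonds to the amide carbon, each taken by itself? For the new bond the calculation finds that C5-C6 is half changed at 35% of the stretch of the path in which the bonds change. For the old bond it finds that C5-C4 is half changed at 31% of that stretch.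

Is there a resting place anywhere on the way? According to the calculation, the path has a single stage.

Beyond the top, the thing to look at is again C5 between its two neighbours, now at the middle of the stretch: at 50% of the stretch of the path in which the bonds change the electronic energy at B3LYP-D3(BJ)/def2-SVP in the gas phase is 2.3 kcal/mol above the minimum at the reactant end of the path, with C5-C6 at 1.70 Å (bond order 0.76), C5-C4 at 2.01 Å (0.20).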